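`C[SiH:4](C)[C:1](c1cccc(C#N)c1)=[O:3]`

Look first at what sits on the reacting atoms. C1 is a carbonyl carbon, double-bonded to O3. It also carries a benzene ring with a cyano group in the meta position, and silicon. That silicon, Si4, bears two methyl groups and one hydrogen. Here is the step as drawn: `C[SiH:4](C)[C:1](c1cccc(C#N)c1)=[O:3]>>C[SiH:4](C)[O:3][C:1]c1cccc(C#N)c1`. As drawn, from left to right, this step is a 1,2-shift of silicon from carbon to oxygen in an acylsilane. What changes? The Si4-C1 bond breaks, the Si4-O3 bond forms, and C1-O3 drops to a single bond. C1 ends with two neighbours, as a carbene carbon.

What would you expect from the structures alone? The forecaster reasoned that the strong affinity of silicon for oxygen would drive the shift. It argued that the price of making a carbene would stand against that. It thought that the ring and the oxygen lone pair would stabilise the carbene. It expected the meta cyano group to push the product slightly uphill and to leave the barrier largely unchanged. The forecaster pictured silicon bridging C1 and O3 at the transition state. It concluded that the product should lie clearly above the reactant, and that the transition state should lie a further climb above the product.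

Now fix the ground for every energy to come: the level is ωB97M-V/def2-TZVP//B3LYP-D3(BJ)/def2-SVP in the gas phase, the energies are given in electronic energy and a barrier is counted from the reactant at its lowest located minimum, unless something else is named. How high is the climb? The calculation gives a barrier of 30.0 kcal/mol at ωB97M-V/def2-TZVP//B3LYP-D3(BJ)/def2-SVP in the gas phase, in electronic energy, above the reactant at its lowest located minimum. On that height, the blind forecast of 33.0 kcal/mol for the barrier in electronic energy above the reactant at its lowest located minimum at ωB97M-V/def2-TZVP//B3LYP-D3(BJ)/def2-SVP in the gas phase lies 3.0 kcal/mol over the calculated value.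

What happens when you change the method? With the saddle point and the minima on both sides kept as optimised at B3LYP-D3(BJ)/def2-SVP, the barrier in electronic energy above the reactant at its lowest located minimum in the gas phase comes to 36.8 kcal/mol at B3LYP-D3(BJ)/def2-SVP, 33.3 kcal/mol at B3LYP-D3(BJ)/def2-TZVP, 36.6 kcal/mol at ωB97X-D/def2-SVP and 30.0 kcal/mol at ωB97M-V/def2-TZVP. What does a single change do? In electronic energy in the gas phase, the change from B3LYP-D3(BJ)/def2-SVP to B3LYP-D3(BJ)/def2-TZVP//B3LYP-D3(BJ)/def2-SVP lowers the barrier, counted from the reactant at its lowest located minimum, by 3.5 kcal/mol. Next, in electronic energy in the gas phase, the change from B3LYP-D3(BJ)/def2-SVP to ωB97X-D/def2-SVP//B3LYP-D3(BJ)/def2-SVP moves the barrier, counted from the reactant at its lowest located minimum, by 0.2 kcal/mol: the two values count as about the same.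

Where does the step lead? The path ends at the carbene `C[SiH](C)O[C]c1cccc(C#N)c1`. You read off a 30.5 kcal/mol reaction energy at B3LYP-D3(BJ)/def2-SVP in the gas phase, in electronic energy, between the minima at the two ends of the path. You then find a 23.9 kcal/mol reaction energy at ωB97M-V/def2-TZVP//B3LYP-D3(BJ)/def2-SVP in the gas phase, in electronic energy, between the minima at the two ends of the path. The same step shows a 24.0 kcal/mol reaction energy at ωB97M-V/def2-TZVP//B3LYP-D3(BJ)/def2-SVP in the gas phase, in electronic energy, between the reactant and the product, each at its lowest located minimum. The blind forecast of 23.0 kcal/mol for the reaction energy in electronic energy between the reactant and the product, each at its lowest located minimum at ωB97M-V/def2-TZVP//B3LYP-D3(BJ)/def2-SVP in the gas phase lies 1.0 kcal/mol under the calculated value and counts as a hit.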